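I start from the drawing: `F/[C:3]([CH3:9])=[CH:5]/[CH:7]=[O:2]>>F[C:3](=[CH2:9])/[CH:5]=[CH:7]\[OH:2]`. The methyl carbon C9 sits on C3, and C3 also bears the fluorine. O2 is the carbonyl oxygen on C7, and C5 links C7 to C3. H9 must leave C9 and end up on O2. H9-C9 breaks and H9-O2 forms. C9-C3 rises to a double bond and C5-C7 rises to a double bond. C3-C5 drops to a single bond and C7-O2 drops to a single bond.

The step drawn here, read from left to right, is a [1,5] sigmatropic shift of hydrogen from a methyl group, cis to the carbonyl group, to the oxygen of an enone or enal, giving a dienol.

How high should this climb be? The forecaster reasoned that the carbon-hydrogen bond would have to stretch considerably before the oxygen could take the hydrogen. The forecaster mistook C9, which is allylic, for a simple alkyl carbon, and argued that such a carbon could stabilise hardly any partial positive or radical character. It expected the fluorine to have a slight influence on the barrier. The forecaster reasoned that trading a carbonyl double bond and a carbon-hydrogen bond for a carbon-carbon double bond and an oxygen-hydrogen bond would cost energy. It expected the extended dienol to recover part of that cost.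

Now I want a number. The setting, unless another is named: electronic energy, ωB97M-V/def2-TZVP//B3LYP-D3(BJ)/def2-SVP, the gas phase, with a barrier measured from the reactant at its lowest located minimum. The calculation gives a 29.2 kcal/mol barrier at ωB97M-V/def2-TZVP//B3LYP-D3(BJ)/def2-SVP in the gas phase, in electronic energy, above the reactant at its lowest located minimum. The blind forecast of 37.0 kcal/mol for the barrier in electronic energy above the reactant at its lowest located minimum at ωB97M-V/def2-TZVP//B3LYP-D3(BJ)/def2-SVP in the gas phase proved 7.8 kcal/mol too high.

I take that as my base and go through the kinds of energy. With zero-point energy the climb comes out as a 26.7 kcal/mol barrier at ωB97M-V/def2-TZVP//B3LYP-D3(BJ)/def2-SVP in the gas phase, in electronic energy with zero-point energy, above the reactant at its lowest located minimum. The enthalpy of activation is the heat needed, at constant pressure, to take a mole of reactant up to the saddle point. Here I get a 26.0 kcal/mol barrier at ωB97M-V/def2-TZVP//B3LYP-D3(BJ)/def2-SVP in the gas phase, in enthalpy, above the reactant at its lowest located minimum. Next I take free energy and find a 27.5 kcal/mol barrier at ωB97M-V/def2-TZVP//B3LYP-D3(BJ)/def2-SVP in the gas phase, in free energy (harmonic, 1 atm), above the reactant at its lowest located minimum. Swapping the standard state gives a 27.5 kcal/mol barrier at ωB97M-V/def2-TZVP//B3LYP-D3(BJ)/def2-SVP in the gas phase, in free energy (harmonic, 1 M), above the reactant at its lowest located minimum. Reworking the low modes gives a 27.5 kcal/mol barrier at ωB97M-V/def2-TZVP//B3LYP-D3(BJ)/def2-SVP in the gas phase, in free energy (low modes after Grimme, 1 atm), above the reactant at its lowest located minimum. Doing both gives a 27.5 kcal/mol barrier at ωB97M-V/def2-TZVP//B3LYP-D3(BJ)/def2-SVP in the gas phase, in free energy (low modes after Grimme, 1 M), above the reactant at its lowest located minimum.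

Now I keep the geometries and change the level. The barrier in electronic energy above the reactant at its lowest located minimum in the gas phase, always with the saddle point and the minima on both sides as optimised at B3LYP-D3(BJ)/def2-SVP, comes to 27.6 kcal/mol at B3LYP-D3(BJ)/def2-SVP, 31.5 kcal/mol at B3LYP/6-31G(d), 28.8 kcal/mol at M06-2X/def2-TZVP and 29.2 kcal/mol at ωB97M-V/def2-TZVP. I write down two shifts against the geometry's own level. Going from B3LYP-D3(BJ)/def2-SVP to B3LYP/6-31G(d)//B3LYP-D3(BJ)/def2-SVP, in electronic energy in the gas phase, raises the barrier, counted from the reactant at its lowest located minimum, by 3.9 kcal/mol. Going from B3LYP-D3(BJ)/def2-SVP to M06-2X/def2-TZVP//B3LYP-D3(BJ)/def2-SVP, in electronic energy in the gas phase, raises the barrier, counted from the reactant at its lowest located minimum, by 1.2 kcal/mol.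

Continuum solvent is my last check. At B3LYP-D3(BJ)/def2-SVP, in electronic energy, a conductor-like polarizable continuum model of toluene in place of the gas phase moves the barrier, counted from the reactant at its lowest located minimum, by 0.5 kcal/mol: the two values count as about the same. I swap the model. At B3LYP-D3(BJ)/def2-SVP, in electronic energy, the SMD (solvation model based on density) continuum model of toluene in place of the gas phase moves the barrier, counted from the reactant at its lowest located minimum, by 0.6 kcal/mol: the two values count as about the same. I swap the solvent. At B3LYP-D3(BJ)/def2-SVP, in electronic energy, the SMD (solvation model based on density) continuum model of acetonitrile in place of the gas phase moves the barrier, counted from the reactant at its lowest located minimum, by 0.9 kcal/mol: the two values count as about the same.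

Where does the step lead? The path ends at a 10.8 kcal/mol reaction energy at ωB97M-V/def2-TZVP//B3LYP-D3(BJ)/def2-SVP in the gas phase, in electronic energy, between the minima at the two ends of the path. The geometry's level reports a 12.7 kcal/mol reaction energy at B3LYP-D3(BJ)/def2-SVP in the gas phase, in electronic energy, between the minima at the two ends of the path. The product sits at an 8.8 kcal/mol reaction energy at ωB97M-V/def2-TZVP//B3LYP-D3(BJ)/def2-SVP in the gas phase, in electronic energy, between the reactant and the product, each at its lowest located minimum. The blind forecast of 11.0 kcal/mol for the reaction energy in electronic energy between the reactant and the product, each at its lowest located minimum at ωB97M-V/def2-TZVP//B3LYP-D3(BJ)/def2-SVP in the gas phase proved 2.2 kcal/mol too high.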